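In the reaction as drawn, `Cl[C:6]#[N+:8][O-:4].C=CC(=O)OC[CH:9]=[CH2:3]>>C=CC(=O)OC[C@H:9]1[O:4][N:8]=[C:6](Cl)[CH2:3]1`, chlorine sits on C6, the carbon of the nitrile oxide, and a methylene group leading to the ester oxygen sits on C9 of the other molecule, while C3 is a bare methylene end. As drawn, from left to right, this step is a 1,3-dipolar cycloaddition of a nitrile oxide to an alkene. The nitrile oxide `[O-:4][N+:8]#[C:6]Cl` is the chain C6, N8, O4, with a triple bond C6-N8, a formal positive charge on N8 and a formal negative charge on O4. The alkene `[CH2:3]=[CH:9]COC(=O)C=C` is the allyl ester of acrylic acid; it holds two carbon-carbon double bonds, and the labelled one, C3-C9, lies in the allyl part, with one hydrogen on C9. The product `C=CC(=O)OC[C@@H:9]1[CH2:3][C:6](Cl)=[N:8][O:4]1` has two new bonds: C6-C3 forms between the nitrile oxide carbon and the methylene end, and O4-C9 forms between the oxygen and the substituted alkene carbon. C3-C9 drops to a single bond, and C6-N8 drops to a double bond. The formal charges on N8 and O4 are gone on the product side. The product holds a ring of five atoms, running C9, O4, N8, C6, C3 and back to C9. C9 is drawn as a stereocentre with one defined configuration. A reaction energy is the difference between the separate, relaxed molecules of the two sides; the comparison is of electronic energies in the gas phase; only the level of the energy changes: the geometries are those of B3LYP-D3(BJ)/def2-SVP. This step's reaction energy reads -56.4 kcal/mol at B3LYP-D3(BJ)/def2-SVP and -52.3 kcal/mol at B3LYP-D3(BJ)/def2-TZVP: a shift of +4.1 kcal/mol. Within the class, over 1,539 counted steps, the shift has a median of +4.4 kcal/mol, eight of ten from +3.3 kcal/mol to +5.6 kcal/mol; this step is among those counted and lies inside that span. As to a further step of the class, add 4.4 kcal/mol to the value at B3LYP-D3(BJ)/def2-SVP, and the result estimates its reaction energy at B3LYP-D3(BJ)/def2-TZVP, usually to within 1.2 kcal/mol, that span's farthest reach from its median; the margin tells how well the one level can stand in for the other in this class, not how accurate either is. This step by the rule: -56.4 kcal/mol plus 4.4 kcal/mol comes to -52.0 kcal/mol; the value computed at B3LYP-D3(BJ)/def2-TZVP is -52.3 kcal/mol, 0.3 kcal/mol away, inside the margin.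

How often such an estimate holds was counted on some computed cases of the class; for further cases it may hold less often.

With the geometries unchanged, a better level, ωB97M-V/def2-TZVP, gives this step a reaction energy of -62.6 kcal/mol.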